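`c1ccc([C:8]([CH:6]=[CH2:4])=[CH2:9])cc1.N#C[C:3]#[CH:5]>>N#C[C:3]1=[CH:5][CH2:9][C:8](c2ccccc2)=[CH:6][CH2:4]1`

`CC(C)(C)[C:8]([CH:6]=[CH2:4])=[CH2:9].N#C[C:3]#[CH:5]>>CC(C)(C)[C:8]1=[CH:6][CH2:4][C:3](C#N)=[CH:5][CH2:9]1`

The pair shown is made of two reactions of a single class: each time, from left to right as drawn, a Diels-Alder reaction with an alkyne as the dienophile.

Both members have the same alkyne on the left-hand side, `[CH:5]#[C:3]C#N`, with the cyano group on C3 and a hydrogen on C5. Beside it, the phenyl member has `[CH2:4]=[CH:6][C:8](=[CH2:9])c1ccccc1` and the tert-butyl member has `[CH2:4]=[CH:6][C:8](=[CH2:9])C(C)(C)C`: each a chain of four carbons, C4, C6, C8 and C9, with double bonds at C4-C6 and C8-C9. The right-hand side of each member is one molecule with a ring of six carbons: `N#C[C:3]1=[CH:5][CH2:9][C:8](c2ccccc2)=[CH:6][CH2:4]1` for the phenyl member, `CC(C)(C)[C:8]1=[CH:6][CH2:4][C:3](C#N)=[CH:5][CH2:9]1` for the tert-butyl member. Two new bonds appear there: C4-C3 forms and C9-C5 forms, joining the ends of the chain to the alkyne carbons. C4-C6 drops to a single bond, C8-C9 drops to a single bond, and C6-C8 rises to a double bond. The triple bond C3-C5 is drawn as a double bond in the ring. The one group that is changed stands on C8: a phenyl group in the phenyl member, a tert-butyl group in the tert-butyl member. On the left-hand side it sits on C8, an inner carbon of the chain and an atom whose bonds change. On the right-hand side it sits on the same atom, at one end of the double bond C6-C8 and next to C9, which carries the new bond C9-C5.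

Lower means more negative or less positive, and a lower member is named only where the two differ by more than 1.0 kcal/mol; the structures of reactants and products were optimised once, at B3LYP-D3(BJ)/def2-SVP, and both levels use them; neither the kind of energy nor the medium changes: each number is an electronic reaction energy in the gas phase; both reaction energies are defined alike: the difference between the separate, relaxed molecules of the two sides, with the left-hand side subtracted.

At B3LYP/def2-SVP, -64.6 kcal/mol is computed as the reaction energy of the phenyl member, -65.7 kcal/mol as that of the tert-butyl member; the difference comes to 1.1 kcal/mol, and the lower value belongs to the tert-butyl member.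

The phenyl member's reaction energy at B3LYP-D3(BJ)/def2-SVP amounts to -70.2 kcal/mol, the tert-butyl member's to -71.7 kcal/mol; the two differ by 1.5 kcal/mol, with the tert-butyl member the lower.

Subtracting the phenyl member's reaction energy from the tert-butyl member's gives the energy of a formal exchange: the tert-butyl member's reaction forwards, the phenyl member's backwards.

Between B3LYP/def2-SVP and B3LYP-D3(BJ)/def2-SVP the shifts in reaction energy are -5.6 kcal/mol for the phenyl member, -6.0 kcal/mol for the tert-butyl member; that takes the difference from -1.1 kcal/mol to -1.5 kcal/mol: a change of 0.4 kcal/mol.

From 157 reactions of this class 112 pairs were formed and counted: one reaction energy shifts by 9.1 kcal/mol and a pair's difference by 0.3 kcal/mol (median sizes); in eight pairs out of ten the difference changes by 0.8 kcal/mol at most; ranking is possible at B3LYP/def2-SVP for 89 pairs: at B3LYP-D3(BJ)/def2-SVP the ranking comes out the same in 87, opposite in none, too close to call in 2; this pair is one of the pairs counted for the class.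

On a further pair from this class, carry the difference at B3LYP/def2-SVP over unchanged; eight times out of ten the difference at B3LYP-D3(BJ)/def2-SVP lies within 0.8 kcal/mol of that; in 87 of the 89 ranked pairs the lower member stays the same; a difference changes by 0.3 kcal/mol in the median, a reaction energy on its own shifts by 9.1 kcal/mol: at least twice as much; the 0.8 kcal/mol reflects how the differences scatter, not how accurate either level is.

This pair's own difference changes by 0.4 kcal/mol between the two settings, within the rule's 0.8 kcal/mol; at B3LYP/def2-SVP as at B3LYP-D3(BJ)/def2-SVP, the lower reaction energy belongs to the tert-butyl member.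

How often such an estimate holds was counted on some computed cases of the class; for further cases it may hold less often.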